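Let us begin with what the forecaster could see: the structures, the bonds that change, the level, the medium and the question asked. What could it not see? Any number of the calculation. You have the same drawing in front of you: `C[S@@:6]([CH2:5][CH3:8])=[N:4]S(=O)(=O)C(F)(F)F>>[CH2:8]=[CH2:5].C[S:6][NH:4]S(=O)(=O)C(F)(F)F`.

As drawn, from left to right, this step is a syn elimination of a sulfilimine over five centres, the nitrogen taking the beta hydrogen, giving an alkene and a sulfenamide.

What can you read off the drawing? S6 carries a methyl group, an ethyl group through C5, and a double bond to N4. C8 is the end carbon of that ethyl group and holds H8, and N4 carries the trifluoromethylsulfonyl group. H8-C8 and C5-S6 break, H8-N4 forms, C8-C5 rises to a double bond, and S6-N4 drops to a single bond.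

Now follow the reasoning from these structures. The forecaster pictured one concerted motion: N4 would pull H8 off C8 as an internal base while C5-S6 would break. How strong a base would N4 be? The forecaster argued that the trifluoromethylsulfonyl group would drain electron density from N4 and make it a weak base. That weakness should keep the barrier appreciable. And the other side of the balance? The forecaster reasoned that a carbon-sulfur bond would be long and weak, and that the bond-breaking part should be inexpensive. The forecaster judged that the weak base and the fragile bond would pull against each other, and that this balance would fix its figure for the barrier.

What should the saddle point look like? The forecaster pictured a synchronous elimination. C5-S6 should be stretched beyond its normal length yet still unbroken, and H8 should stand roughly midway between C8 and N4. Both changes would be partly advanced, and neither should be near completion. The forecaster inferred that the transition state would therefore be central.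

Now to the calculation. From here on, unless the sentence names something else, read every energy as electronic energy at ωB97M-V/def2-TZVP on geometries from B3LYP-D3(BJ)/def2-SVP in the gas phase and every barrier as measured from the reactant at its lowest located minimum. What separates the two sides of the equation? Between them stands a reaction energy that comes to 11.0 kcal/mol in electronic energy between the separate, relaxed molecules of the two sides at ωB97M-V/def2-TZVP//B3LYP-D3(BJ)/def2-SVP in the gas phase. And how high is the pass between them? The barrier in electronic energy above the reactant at its lowest located minimum in the gas phase, always with the saddle point and the minima on both sides as optimised at B3LYP-D3(BJ)/def2-SVP, comes to 24.7 kcal/mol at B3LYP-D3(BJ)/def2-SVP, 27.0 kcal/mol at PBE0-D3(BJ)/def2-SVP, 33.2 kcal/mol at PBE0-D3(BJ)/def2-TZVP, 36.1 kcal/mol at ωB97X-D/def2-TZVP and 37.0 kcal/mol at ωB97M-V/def2-TZVP. The blind forecast of 28.0 kcal/mol for the barrier in electronic energy above the reactant at its lowest located minimum at ωB97M-V/def2-TZVP//B3LYP-D3(BJ)/def2-SVP in the gas phase lies 9.0 kcal/mol under the calculated value.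

Next, the saddle point itself. The path has a single stage, and its saddle point carries a single imaginary frequency of 809i cm-1. What moves in that mode? H8-N4 makes up 56% of the stretching of the three forming and breaking bonds in the imaginary mode, H8-C8 makes up 43% of the stretching of the three forming and breaking bonds in the imaginary mode and C5-S6 makes up 2% of the stretching of the three forming and breaking bonds in the imaginary mode. Along the path H8-C8 and H8-N4 change together.

Take the hydrogen on carbon: the optimised structure has H8-C8 measuring 1.10 Å at the reactant end of the path and H8-C8 measuring 1.29 Å at the transition state. On the nitrogen side, the new bond reaches H8-N4 measuring 1.03 Å at the product end of the path, and the saddle point shows H8-N4 measuring 1.41 Å at the transition state. For that distance, the forecast of 1.35 Å for H8-N4 is 0.06 Å shorter than the calculated value and counts as a hit. The carbon-sulfur bond comes with C5-S6 measuring 1.83 Å at the reactant end of the path and C5-S6 measuring 2.44 Å at the transition state. The forecast of 2.35 Å for C5-S6 is 0.09 Å shorter than the calculated value and counts as a hit.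

How far have the bonds come at that point? Here you need a convention: the bond orders are of Wiberg's kind, in the IAO basis and the charges are IAO charges, at B3LYP-D3(BJ)/def2-SVP. Sulfur appears in the calculation as S6 with a charge of 0.89 e at the reactant end of the path and S6 with a charge of 0.52 e at the transition state. Beside it stand N4 with a charge of -0.99 e at the reactant end of the path and N4 with a charge of -0.84 e at the transition state. The saddle point has an H8-N4 bond order of 0.36, an H8-C8 bond order of 0.53 and a C5-S6 bond order of 0.43. Alongside them you find a C8-C5 bond order of 1.39. H8-N4 stands at 41% of its change in bond order, H8-C8 stands at 45% of its change in bond order and C5-S6 stands at 55% of its change in bond order. On average the three forming and breaking bonds stand at 47% of their change in bond order, and the structure has a synchronicity of 0.92 at the transition state. As for where the saddle point sits on the path, the blind forecast that the transition state would be central holds: the transition state is central.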